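Groups as drawn in `C/[C:2](O)=[C:5](/C)[CH:4](C)[OH:3]>>C[C:2](O)([OH:3])/[C:5](C)=[CH:4]/C`: C2 carries a methyl group and a hydroxyl group and stands double-bonded to C5; C5 carries a methyl group and is singly bonded to C4; C4 carries one hydrogen, a methyl group and the hydroxyl group whose oxygen is O3. What changes in this step is this: a carbon-oxygen bond forms, a carbon-oxygen bond breaks, a carbon-carbon single bond becomes a double bond and a carbon-carbon double bond becomes a single bond; the class of this step holds steps that start from one molecule, taken from two public data sets and computed anew, that share one pattern of such changes with it. Membership goes by the changing bonds and by which of them share an atom, not by what else the molecule bears; the largest member has 10 non-hydrogen atoms. The reactant is an enol that is also an alcohol: an open chain, with no ring in the drawing. Of the two oxygens, O3 is the one that changes its carbon partner, from C4 to C2. The C4-O3 bond breaks and the new C2-O3 bond forms. In the same step C2-C5 drops to a single bond and C4-C5 rises to a double bond. At the saddle point the reacting atoms C2, C5, C4 and O3 form a ring of four atoms. New in the product: C2 now bears two hydroxyl groups, and a double bond joins C5 to C4, which has no oxygen left. Counted from the minimum at the reactant end of the path: electronic energies, gas phase, geometries from B3LYP-D3(BJ)/def2-SVP throughout. The barrier of this step: 58.8 kcal/mol at B3LYP-D3(BJ)/def2-SVP; 58.6 kcal/mol at ωB97M-V/def2-TZVP; the move, -0.2 kcal/mol. Its class, 302 steps computed alike, has a median of +0.7 kcal/mol for that change, with eight of ten from -1.5 kcal/mol to +4.4 kcal/mol: this step lies inside that span. A median move of +0.7 kcal/mol is less than the scatter around it: the allowance counts for more than the median; for a next step of this class computed alike, add the class's median to its barrier at B3LYP-D3(BJ)/def2-SVP and allow 3.7 kcal/mol either way for the barrier at ωB97M-V/def2-TZVP: in the class itself that held for eight of ten or more of the steps. Taken as it is, this step's barrier at B3LYP-D3(BJ)/def2-SVP misses the one at ωB97M-V/def2-TZVP by 0.2 kcal/mol; once the median is added the distance is 0.9 kcal/mol (the sum: 59.5 kcal/mol): within the allowance; here the barrier at B3LYP-D3(BJ)/def2-SVP taken as it is lies nearer than the sum. This step belongs to the 302 steps counted.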